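I start with what the forecaster could see. It had the open chain `C=[C:1]=[CH:4]/[N:8]=[C:3](\C)N` and the ring `C=[C:1]1[CH:4]=[N:8][C:3]1(C)N`. It had the changing bonds, the level and the medium. It had no energy, no length, no bond order. I keep to the same view for now.

I read the chain as drawn. C1 is the middle carbon of the allene. C4 comes next, then N8, then C3. C3 carries a methyl group and an amino group. In the ring, C1 keeps its methylene group outside the ring. Four atoms take part. C3-C1 forms, and a four-membered ring closes. C4-C1 drops to a single bond. C4-N8 rises to a double bond. C3-N8 drops to a single bond. That is the whole bookkeeping.

Now the forecaster's reasoning on the barrier. The forecaster reasoned that a four-electron ring closure to a small ring would be slow. It reasoned that the twisting of the two ends should cost conjugation on the way up. Two things were expected to soften this. The forecaster thought that the allene end would bring part of the needed twist with it. The forecaster argued that the amino group on C3 should polarize the forming bond and should bring the barrier under that of a plain hydrocarbon closure.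

Next its reasoning on the geometry. The forecaster reasoned that the two carbons would need considerable approach before the top of the path. The forecaster judged that such a geometry should lie on the product side.

I turn to the calculation. I take the geometry of the saddle point as my starting question. How close are the two carbons there? The calculation gives C3-C1 measuring 2.14 Å at the transition state, against C3-C1 measuring 1.56 Å at the product end of the path. On this distance: the blind forecast of 2.15 Å for C3-C1 at the transition state came out 0.01 Å too long, which counts as a hit.

Next I ask about the course of the path. The calculation says that the path has a single stage.

Next I ask how high the top of the path stands. I need a convention for that: the level is M06-2X/def2-TZVP//B3LYP-D3(BJ)/def2-SVP in the gas phase and the energies are given in electronic energy, unless something else is named; a barrier is counted from the minimum at the reactant end of the path. The calculation gives a 35.3 kcal/mol barrier in electronic energy above the minimum at the reactant end of the path at M06-2X/def2-TZVP//B3LYP-D3(BJ)/def2-SVP in the gas phase. On this height: the blind forecast of 29.0 kcal/mol for the barrier in electronic energy above the minimum at the reactant end of the path at M06-2X/def2-TZVP//B3LYP-D3(BJ)/def2-SVP in the gas phase came out 6.3 kcal/mol too low. The ring itself comes with a reaction energy of 6.8 kcal/mol in electronic energy between the minima at the two ends of the path at M06-2X/def2-TZVP//B3LYP-D3(BJ)/def2-SVP in the gas phase.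

My remaining question is where the saddle point sits between chain and ring. Bond orders answer that, and I fix their meaning: bond orders are Wiberg bond orders in the IAO basis and charges are IAO charges, at B3LYP-D3(BJ)/def2-SVP. For the new bond the calculation gives a C3-C1 bond order of 0.40 at the transition state. In the calculation, C3-C1 stands at 40% of its change in bond order. The other three ring bonds show a C4-C1 bond order of 1.35, a C4-N8 bond order of 1.56 and a C3-N8 bond order of 1.19. On the position of the saddle point: the blind forecast that the transition state would be late does not hold: the saddle point is central.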